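Groups at the reacting atoms, as drawn: `CC(C)O[C@@H:6]1[CH2:1][CH2:8][C:3]1=O>>CC(C)O[CH:6]=[C:3]=O.[CH2:1]=[CH2:8]`. The step drawn here, read from left to right, is a [2+2] cycloreversion of a cyclobutanone to a ketene and an alkene. The reactant has a four-membered ring of C6, C1, C8 and C3. C6 carries an isopropoxy group through its oxygen, plus one hydrogen, and it is a stereocentre as drawn. C3 is the carbonyl carbon, bonded to C6 on one side and C8 on the other. C1 and C8 are methylene carbons, with two hydrogens each and no other substituent. Two bonds break, C6-C1 and C8-C3, and these are opposite edges of the ring. C6-C3 rises to a double bond, giving the isopropoxy ketene `CC(C)O[CH:6]=[C:3]=O`, in which C6 is a doubly bonded carbon and the stereocentre is gone. C1-C8 rises to a double bond, giving ethene, `C=C`. Nothing was optimised in a solvent model: the gas-phase geometries are kept, and the energy in such a model is computed on them as they are; the level is B3LYP-D3(BJ)/def2-SVP throughout, and the kind of energy is electronic; every barrier is taken from the reactant at its lowest located minimum. This step's barrier is 46.1 kcal/mol in a conductor-like polarizable continuum model of acetonitrile and 47.4 kcal/mol in the SMD (solvation model based on density) continuum model of acetonitrile, and the shift is +1.3 kcal/mol. With 53 steps of this class counted, the median shift of the barrier is +1.1 kcal/mol; eight of ten lie between +0.8 kcal/mol and +1.4 kcal/mol; this step, itself counted, lies within that span. When a further step of the class is taken up, the barrier in the SMD model of acetonitrile is estimated as the one in the conductor-like model of acetonitrile plus 1.1 kcal/mol; the margin on that is 0.3 kcal/mol, the farthest that the span runs from its median; what the margin covers is the shift's spread among the counted steps, not a model's error. Worked through for this step, 46.1 kcal/mol plus 1.1 kcal/mol equals 47.2 kcal/mol, and the calculation in the SMD model of acetonitrile has 47.4 kcal/mol, so that 0.2 kcal/mol lies between the two, inside the margin; without the 1.1 kcal/mol of the rule the gap is 1.3 kcal/mol.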